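`CC[C:1]1=[CH:2][S:8][C:7](C)(C)[CH:5]=[CH:9]1`

A: Two methyl groups sit on C7, the saturated ring carbon bonded to S8, and an ethyl group sits on C1, in `CC[C:1]1=[CH:2][S:8][C:7](C)(C)[CH:5]=[CH:9]1>>CC/[C:1]([CH:2]=[S:8])=[CH:9]/[CH:5]=[C:7](C)C`.

B: What stands on the other side of S8?

A: C2, a ring carbon with one hydrogen, double-bonded to C1. The other ring neighbour of C7 is C5, and C5 is double-bonded to C9.

B: What changes from left to right?

A: S8-C7 breaks. S8-C2 rises to a double bond. C7-C5 rises to a double bond. C9-C1 rises to a double bond. C5-C9 drops to a single bond. C1-C2 drops to a single bond.

B: Name the step.

A: The step drawn here, read from left to right, is a six-electron ring opening of a 2H-thiopyran, in which the bond from sulfur to the saturated ring carbon breaks, to an open-chain thiocarbonyl compound with a cis middle double bond.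

B: What would one expect from the structures alone?

A: The forecaster reasoned that S8-C7 was a relatively weak bond to a doubly methylated carbon. The forecaster expected the two methyl groups to make the opening somewhat easier.

B: And the open chain?

A: The forecaster thought the new carbon-sulfur double bond would be a weak pi bond. It reasoned that the open chain would give up the delocalization of the ring. The forecaster expected the methyl groups to stabilize the new double bond at C7. The forecaster concluded that the open form would lie above the ring.

B: How high is the barrier, then?

A: Unless something else is named, an energy here is an electronic energy at ωB97M-V/def2-TZVP on geometries from B3LYP-D3(BJ)/def2-SVP in the gas phase, and a barrier is counted from the reactant at its lowest located minimum. The calculation gives a 32.9 kcal/mol barrier in electronic energy above the reactant at its lowest located minimum at ωB97M-V/def2-TZVP//B3LYP-D3(BJ)/def2-SVP in the gas phase.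

B: Set that beside the forecast.

A: The blind forecast of 30.0 kcal/mol for the barrier in electronic energy above the reactant at its lowest located minimum at ωB97M-V/def2-TZVP//B3LYP-D3(BJ)/def2-SVP in the gas phase was 2.9 kcal/mol too low.

B: What do other levels give on the same geometries?

A: On the geometries optimised at B3LYP-D3(BJ)/def2-SVP, the saddle point's and those of the minima on both sides, the barrier in electronic energy above the reactant at its lowest located minimum in the gas phase comes to 24.5 kcal/mol at B3LYP-D3(BJ)/def2-SVP, 24.8 kcal/mol at B3LYP-D3(BJ)/def2-TZVP, 31.4 kcal/mol at M06-2X/def2-TZVP and 32.9 kcal/mol at ωB97M-V/def2-TZVP.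

B: What does each change do against the level of the geometries?

A: In electronic energy in the gas phase, the change from B3LYP-D3(BJ)/def2-SVP to B3LYP-D3(BJ)/def2-TZVP//B3LYP-D3(BJ)/def2-SVP moves the barrier, counted from the reactant at its lowest located minimum, by 0.3 kcal/mol, which counts as about the same. Beside it, in electronic energy in the gas phase, the change from B3LYP-D3(BJ)/def2-SVP to M06-2X/def2-TZVP//B3LYP-D3(BJ)/def2-SVP raises the barrier, counted from the reactant at its lowest located minimum, by 6.9 kcal/mol.

B: Where does the step lead?

A: The opening has a reaction energy of 18.8 kcal/mol in electronic energy between the minima at the two ends of the path at B3LYP-D3(BJ)/def2-SVP in the gas phase. It also has a reaction energy of 24.9 kcal/mol in electronic energy between the minima at the two ends of the path at ωB97M-V/def2-TZVP//B3LYP-D3(BJ)/def2-SVP in the gas phase. The step carries a reaction energy of 17.5 kcal/mol in electronic energy between the separate, relaxed molecules of the two sides at ωB97M-V/def2-TZVP//B3LYP-D3(BJ)/def2-SVP in the gas phase. The blind forecast of 9.0 kcal/mol for the reaction energy in electronic energy between the separate, relaxed molecules of the two sides at ωB97M-V/def2-TZVP//B3LYP-D3(BJ)/def2-SVP in the gas phase was 8.5 kcal/mol too low.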